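Reading the drawing as a bench chemist, I start with the chlorine: in the diene `Cl[C:4]1=[CH:6]C[CH:5]=[CH:2]1` it sits on C4, right next to the diene end C6, while the other diene end, C5, has the hydrogen-bearing C2 as its neighbour. A methylene group links C5 and C6 across the five-membered ring. The partner `FC(F)[CH:7]=[O:8]` is an aldehyde with a difluoromethyl group on C7.

Written out, the step is `Cl[C:4]1=[CH:6]C[CH:5]=[CH:2]1.FC(F)[CH:7]=[O:8]>>FC(F)[C@@H:7]1[C@H:5]2C[C@H:6]([C:4](Cl)=[CH:2]2)[O:8]1`. The step drawn here, read from left to right, is a hetero-Diels-Alder reaction of a diene with a heterodienophile.

Two bonds form: C5-C7 and C6-O8. The difluoromethyl-bearing carbon ends up on C5, and the oxygen ends up on C6, the carbon beside the chlorine-bearing C4. C7-O8 drops to a single bond, and so do C4-C6 and C5-C2, while C2-C4 rises to a double bond that keeps the chlorine on it. In the calculation, the reacting atoms at the saddle point form a ring of six atoms, and the arrangement is endo, with difluoromethyl as the reference group.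

How high is the barrier to that saddle point? How far does the figure differ from one level to another, and what does the reaction energy come to at each?

The saddle point and the minima on both sides were optimised at B3LYP-D3(BJ)/def2-SVP, and each further level here is a single point on those structures. Unless something else is named, barriers are counted from the separated molecules and given in electronic energy, in the gas phase, at B3LYP-D3(BJ)/def2-SVP. The calculation finds a barrier of 10.3 kcal/mol in electronic energy above the separated molecules at B3LYP-D3(BJ)/def2-SVP in the gas phase. The step as drawn comes out with a -17.2 kcal/mol reaction energy in electronic energy between the separate, relaxed molecules of the two sides at B3LYP-D3(BJ)/def2-SVP in the gas phase.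

Now the basis set changes and the rest of the method stays. This single point yields a barrier of 14.7 kcal/mol in electronic energy above the separated molecules at B3LYP-D3(BJ)/def2-TZVP//B3LYP-D3(BJ)/def2-SVP in the gas phase. For the step as drawn there is a -10.2 kcal/mol reaction energy in electronic energy between the separate, relaxed molecules of the two sides at B3LYP-D3(BJ)/def2-TZVP//B3LYP-D3(BJ)/def2-SVP in the gas phase. With B3LYP-D3(BJ)/def2-SVP as the reference, B3LYP-D3(BJ)/def2-TZVP//B3LYP-D3(BJ)/def2-SVP gives a barrier, counted from the separated molecules, that is 4.4 kcal/mol higher, in electronic energy in the gas phase.

The remaining single point changes the method and the basis set at once. It yields a barrier of 13.5 kcal/mol in electronic energy above the separated molecules at M06-2X/6-311+G(d,p)//B3LYP-D3(BJ)/def2-SVP in the gas phase. The step as drawn then carries a -19.4 kcal/mol reaction energy in electronic energy between the separate, relaxed molecules of the two sides at M06-2X/6-311+G(d,p)//B3LYP-D3(BJ)/def2-SVP in the gas phase. With B3LYP-D3(BJ)/def2-SVP as the reference, M06-2X/6-311+G(d,p)//B3LYP-D3(BJ)/def2-SVP gives a barrier, counted from the separated molecules, that is 3.2 kcal/mol higher, in electronic energy in the gas phase.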